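The groups at the reacting atoms can be read off the two sides of `C/[N:6]=[C:5](\C)[O:3][C:7](=O)c1cccc(Cl)c1>>C[N:6]([C:5](C)=[O:3])[C:7](=O)c1cccc(Cl)c1`. The step drawn here, read from left to right, is a Mumm rearrangement. The reactant is an isoimide. Methyl groups sit on N6 and on C5, the two ends of its carbon-nitrogen double bond. C7 is the carbonyl carbon of a meta-chlorobenzoyl group, whose aromatic ring bears the chlorine meta to the ring carbon attached to C7, and O3 is the oxygen that ties this acyl carbon to C5. The product is an imide, whose nitrogen N6 carries an acetyl group built on C5, the meta-chlorobenzoyl group and the methyl group. On the product side N6-C7 is the new bond, and O3-C7 is gone. O3 and N6 are both bonded to C5 in the reactant, so the bond that breaks and the bond that forms end at two atoms attached to one carbon. C5-O3 rises to a double bond, and C5-N6 drops to a single bond. The reactant holds one carbonyl group, at C7; the product holds two, at C5 and at C7. Geometries, harmonic frequencies and energies are all computed at B3LYP-D3(BJ)/def2-SVP in the gas phase; for both reaction energies the reactant side's energy is taken off the product side's: a difference between the reactant and the product, each at its lowest located minimum; in this class one molecule becomes another; each species counts as an ideal gas at 1 atm, 298.15 K. This step's reaction energy: -15.9 kcal/mol in electronic energy, -14.2 kcal/mol in free energy; the correction is +1.7 kcal/mol. The entropy term alone comes to +1.1 kcal/mol: as many molecules leave as entered, and what changes is mostly vibration; zero-point energy and thermal enthalpy make up the other +0.6 kcal/mol of the correction. Across all classes, over 14,077 computed steps in which one molecule becomes another (none larger than 26 non-hydrogen atoms), the corrections have their median at 0.0 kcal/mol; -1.7 kcal/mol to +2.8 kcal/mol holds four in five; for any such step of a class not counted here the electronic reaction energy stands as the estimate; margin 2.8 kcal/mol. Within the class, over 147 counted steps, the correction has its median at +1.7 kcal/mol; +1.0 kcal/mol to +2.3 kcal/mol holds four of five; this step lies inside that range. The reaction energy in free energy of a further step of this class is estimated by its electronic reaction energy plus 1.7 kcal/mol, the margin being 0.7 kcal/mol, that range's farthest reach from its median; both margins are on the correction between the two kinds of energy, neither on the level's own error. This step by the coarser rule: -15.9 kcal/mol unchanged, against -14.2 kcal/mol from the calculation, a gap of 1.7 kcal/mol, inside that rule's margin of 2.8 kcal/mol. With the class's median, -15.9 kcal/mol plus 1.7 kcal/mol, the estimate for this step, -14.2 kcal/mol, meets the computed value to the tenth; on this step the class's rule is the closer of the two.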